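What does the calculation give for the barrier of the step `COc1ccc([C:8]2=[CH:9][C:4](=O)[C@H:7]2C#N)cc1>>COc1ccc(/[C:8]([CH:9]=[C:4]=O)=[CH:7]\C#N)cc1`, and where does that barrier stand among steps of its class?

The one bond that has to break is C4-C7, and no bond forms between atoms that were unbonded in the reactant; C4-C9 rises to a double bond, C8-C7 rises to a double bond, and C9-C8 drops to a single bond. The step drawn here, read from left to right, is an electrocyclic ring opening of a cyclobutenone to a vinylketene.

One molecule stands on each side of the arrow, and the two are isomers: no atom is gained or lost. The reactant holds a four-membered ring made of the carbon atoms C4, C7, C8 and C9. C4 is the carbonyl carbon of that ring, bonded to C7 and C9 and carrying its oxygen through a double bond. C7 is the saturated ring carbon: it carries one hydrogen and the cyano group, and it is a stereocentre as drawn. C8 and C9 are the two ends of the ring double bond. C8 carries a para-methoxyphenyl group, and C9 carries one hydrogen. The cyano group and the aryl group therefore stand on neighbouring ring atoms, and C9 and C7 flank the carbonyl carbon.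

The product is an open chain. C4 now bears its oxygen and C9, with a double bond to each, and C7 has become an alkene carbon bearing its hydrogen and the cyano group, its stereocentre gone. The aryl ring and the cyano group carry none of the bonds that change.

Both barriers are electronic energies in the gas phase, counted from the minimum at the reactant end of the path, on geometries from B3LYP-D3(BJ)/def2-SVP. From B3LYP/def2-SVP to B3LYP-D3(BJ)/def2-SVP this step's barrier goes from 18.2 kcal/mol to 17.5 kcal/mol: by -0.7 kcal/mol. Over 95 steps of the class, computed alike, that change has a median of -0.6 kcal/mol; its middle eight tenths run from -1.0 kcal/mol to -0.3 kcal/mol: this step lies inside that span. A next step of this class computed alike: its barrier at B3LYP/def2-SVP plus the class's median, give or take 0.4 kcal/mol, is what to expect at B3LYP-D3(BJ)/def2-SVP: it held in eight of ten or more of these steps. On this step itself 18.2 kcal/mol with the median added gives 17.6 kcal/mol, 0.1 kcal/mol from the 17.5 kcal/mol at B3LYP-D3(BJ)/def2-SVP: within that allowance; taken as it is, the barrier at B3LYP/def2-SVP misses that at B3LYP-D3(BJ)/def2-SVP by 0.7 kcal/mol; this step is one of the 95 steps counted.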